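`COc1ccc([C:3]2=[C:5](Cl)[C:1](=O)[C:2](=[O:9])[N:4]2C)cc1>>COc1ccc(/[C:3]([C:5](Cl)=[C:1]=O)=[N:4]\C)cc1.[C-:2]#[O+:9]`

`C[N:4]1[C:2](=[O:9])[C:1](=O)[C:5](Cl)=[C:3]1c1c(F)c(F)c(F)c(F)c1F>>C/[N:4]=[C:3](\c1c(F)c(F)c(F)c(F)c1F)[C:5](Cl)=[C:1]=O.[C-:2]#[O+:9]`

Each of the two reactions drawn here, read from left to right, is a loss of carbon monoxide from a pyrrole-2,3-dione to an imidoylketene.

One group is swapped and nothing else: the substituent on C3 is a 4-methoxyphenyl ring in the 4-methoxyphenyl member and a pentafluorophenyl ring in the pentafluorophenyl member. In the 4-methoxyphenyl member, a methoxy group stands on the ring position opposite the point of attachment. In the pentafluorophenyl member, fluorine stands on all five open ring positions.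

Each reactant is a five-membered ring of four carbons and one nitrogen. Going round it: N4 carries a methyl group and is bonded to C2 and C3; C2 is a carbonyl carbon, double-bonded to O9; C1, bonded to C2, is a second carbonyl carbon; C5 carries a chlorine and is bonded to C1; C3 and C5 share the ring's carbon-carbon double bond.

In both members, N4-C2 breaks and C2-C1 breaks, and C2 departs with O9 as C2-O9 rises to a triple bond. In the piece that stays, N4-C3 rises to a double bond, C5-C3 drops to a single bond, and C1-C5 rises to a double bond.

The changed group sits on C3. That atom stays bonded to N4 and C5 and is an end of neither breaking bond; it is next to N4, an end of N4-C2.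

Products, both members: carbon monoxide and an open-chain imidoylketene, with N4 as the imine nitrogen, C3 as the imine carbon, and the chlorine still on C5.

The two barriers have one kind of zero: the reactant at its lowest located minimum; the geometries come from B3LYP-D3(BJ)/def2-SVP for both levels; the barriers are told in electronic energy, in the gas phase; a gap is called only where it is larger than 1.0 kcal/mol. The 4-methoxyphenyl member comes to a barrier of 52.2 kcal/mol at B3LYP/def2-SVP, the pentafluorophenyl member to one of 49.0 kcal/mol; between the two lies a gap of 3.2 kcal/mol, the pentafluorophenyl member being the lower. The barriers at B3LYP-D3(BJ)/def2-SVP are 51.6 kcal/mol for the 4-methoxyphenyl member and 48.2 kcal/mol for the pentafluorophenyl member: the two lie 3.4 kcal/mol apart, and the pentafluorophenyl member has the lower barrier. The 4-methoxyphenyl member's barrier moves by -0.6 kcal/mol from B3LYP/def2-SVP to B3LYP-D3(BJ)/def2-SVP, the pentafluorophenyl member's by -0.8 kcal/mol: the gap (the pentafluorophenyl member's barrier less the 4-methoxyphenyl member's) goes from -3.2 kcal/mol to -3.4 kcal/mol and so moves by 0.2 kcal/mol. Over 202 counted pairs, made of 139 reactions of this class, the same change of level moves a barrier by 0.6 kcal/mol in the median and a pair's gap by 0.2 kcal/mol, sizes without sign; eight of ten gaps move by 0.3 kcal/mol or less; of the 143 pairs whose gap is called at B3LYP/def2-SVP, the order is kept at B3LYP-D3(BJ)/def2-SVP by 136, turned round by none and too close to call for 7; this pair is one of those counted. Where a further pair of the class comes in, the gap at B3LYP-D3(BJ)/def2-SVP is estimated as the gap at B3LYP/def2-SVP, plus or minus 0.3 kcal/mol in eight cases of ten; the barriers themselves move at least twice as far: 0.6 kcal/mol in the median against 0.2 kcal/mol; what is counted is how the change of level carries through a pair, not the error of either level. This pair's gap moves by 0.2 kcal/mol, within the 0.3 kcal/mol that eight of ten keep; the order of the two holds, with the pentafluorophenyl member the lower at B3LYP/def2-SVP as at B3LYP-D3(BJ)/def2-SVP.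

How often such an estimate holds was counted on some computed cases of the class; for further cases it may hold less often.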